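For the step `CC(C)[C:2]1=[CH:3][C@H:9](C)[S:7](=O)(=O)[CH2:8]1>>CC(C)[C:2](/[CH:3]=[CH:9]/C)=[CH2:8].O=[S:7]=O`, how far along its path does the saddle point lie, and where does that place this step among its like?

The bonds C9-S7 and C8-S7 have to break, and S7 departs from the carbon skeleton with its two oxygen atoms. No new pair of atoms becomes bonded in this step. Among the carbon atoms, C9-C3 rises to a double bond, C2-C8 rises to a double bond, and C3-C2 drops to a single bond. The reactant is `CC(C)C1=C[C@H](C)S(=O)(=O)C1`, and the products are `C=C(/C=C/C)C(C)C` and `O=S=O`. As drawn, from left to right, this step is a cheletropic loss of sulfur dioxide from a 3-sulfolene to a diene.

The reactant has a five-membered ring: going round it, the atoms are C2, C3, C9, S7 and C8, and C8 closes back onto C2. S7 is bonded to C9 and C8 and carries two oxygen atoms. The one double bond of the ring as drawn is C3-C2. C2 bears the isopropyl group and has no hydrogen. C3, its neighbour, bears one hydrogen. C9 bears a methyl group and one hydrogen, and it is the one stereocentre of the reactant, drawn with a defined configuration. C8 is a methylene carbon with two hydrogens and no other group. The two carbon atoms bonded to S7 therefore differ as drawn: C9 carries the methyl group and stands next to C3, whereas C8 carries no carbon substituent and stands next to C2, the atom with the isopropyl group.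

In the diene the same four carbon atoms form an open chain, C8, C2, C3, C9, with the connections between them kept. C8 is now a methylene end, and C2 is an inner carbon that still bears the isopropyl group. C3 is the other inner carbon, with its one hydrogen. C9 is the far end of the chain, with its methyl group and one hydrogen, and it is a stereocentre no longer. Across C3-C9 the diene is drawn trans, with C2 and the methyl group on opposite sides. The second product holds S7 and its two oxygen atoms and no carbon. None of the drawn species carries a formal charge.

How far a bond has come means the share that it has made of its change in Wiberg bond order between the path's two ends; energies are electronic, at B3LYP-D3(BJ)/def2-SVP, in the gas phase, counted from the minimum at the reactant end of the path. The barrier comes to 19.2 kcal/mol, the reaction energy to +3.2 kcal/mol. At the saddle point C9-S7 measures 2.45 Å (bond order 0.28) and C8-S7 measures 2.15 Å (bond order 0.45). The 408 steps of its class, computed alike, have a median of 54% for how far the two breaking bonds have come at the saddle point, and eight of ten lie between 50% and 58%; here it is 53% on the mean: this step lies inside that span. Up to a reaction energy of +1.1 kcal/mol, their median, these steps make up the half with the lower reaction energies, with saddle points at a median of 54%; the other half at 55%: in this class the two halves do not part clearly; this step is of the half with the higher reaction energies. Beside two other classes computed alike, from the most downhill on, each with its median reaction energy and the median of how far the bonds have come at its saddle points: 223 steps of the kind a 1,3-dipolar cycloaddition of a nitrone to an alkyne: -43.3 kcal/mol, 31%; 299 steps of the kind a 1,3-dipolar cycloaddition of a sulfine (a thiocarbonyl oxide) to an alkene: -30.6 kcal/mol, 37%; this step's own class, 408 steps: +1.1 kcal/mol, 54%. With the geometries unchanged, a better level, ωB97M-V/def2-TZVP, gives this step a barrier of 33.3 kcal/mol and a reaction energy of +15.8 kcal/mol. At ωB97M-V/def2-TZVP the median reaction energy for this step's class would be about +14 kcal/mol in place of +1.1 kcal/mol. At ωB97M-V/def2-TZVP the median reaction energy for the 1,3-dipolar cycloaddition of a sulfine to an alkene would be about -27 kcal/mol in place of -30.6 kcal/mol.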